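Read off the drawing, `C/[C:3](=[N:1]\O)[C:7](O)(O)[OH:4]>>C[C:3]1([OH:4])[N:1](O)[C:7]1(O)O` starts from an oxime: C3 carries a methyl group, is bonded to C7 and stands in a double bond to N1, N1 carries a hydroxy group, and C7 bears three hydroxy groups, the one with O4 among them. Sorted by what happens to the bonds, this step stands with steps that start from one molecule, from a public data set, recomputed alike, in which likewise a carbon-nitrogen bond forms, a carbon-oxygen bond forms, a carbon-oxygen bond breaks and a carbon-nitrogen double bond becomes a single bond. For the class it counts which bonds change and which of them share an atom, nothing else in the molecule; no member has more than 9 non-hydrogen atoms.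

The reactant `C/[C:3](=[N:1]\O)[C:7](O)(O)[OH:4]` is an open chain with no ring in it. In this step the hydroxy group of O4 changes carbons: C7-O4 breaks and C3-O4 forms. N1 gains a bond to the carbon at the far side of C3, as C7-N1 forms, and C3-N1 drops to a single bond. The four reacting atoms are C3, N1, C7 and O4, and at the saddle point they form a ring of four atoms.

What is new in the product `C[C:3]1([OH:4])[N:1](O)[C:7]1(O)O` is a three-membered ring of C3, N1 and C7, an aziridine. C3 now has four neighbours, the hydroxy group of O4 being the new one outside the ring. N1 has three neighbours in place of two. C7 has traded O4 for N1 and bears two hydroxy groups.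

The geometries come from B3LYP-D3(BJ)/def2-SVP; the barriers, electronic energies in the gas phase, count from the minimum at the reactant end of the path. The barrier of this step: 65.6 kcal/mol at B3LYP-D3(BJ)/def2-SVP; 68.1 kcal/mol at ωB97M-V/def2-TZVP; the move, +2.5 kcal/mol. Of its class 74 steps are computed alike: for them that move has a median of +0.9 kcal/mol, and eight of ten lie between -3.3 kcal/mol and +3.1 kcal/mol: this step lies inside that span. Here the allowance outweighs the class's median move, +0.9 kcal/mol; what carries over to a next step computed alike is the barrier at B3LYP-D3(BJ)/def2-SVP plus the class's median, with an allowance of 4.2 kcal/mol, as an estimate of the barrier at ωB97M-V/def2-TZVP: the sum lay that near in eight of ten or more of the steps counted. Left as it stands, this step's 65.6 kcal/mol at B3LYP-D3(BJ)/def2-SVP lies 2.5 kcal/mol from its barrier at ωB97M-V/def2-TZVP; once the median is added the distance is 1.6 kcal/mol (the sum: 66.5 kcal/mol): within the allowance. This step is one of the 74 steps counted.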